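In `C[C:4](=[O:6])[N:5](c1ccco1)[Si:7](C)(C)C>>C/[C:4]([O:6][Si:7](C)(C)C)=[N:5]\c1ccco1`, N5 carries three groups: the acetyl carbon C4, a trimethylsilyl group attached through Si7, and a furan ring. The step drawn here, read from left to right, is a 1,3-shift of a silyl group from nitrogen to oxygen. The reactant is a tertiary amide in which silicon occupies the third position on the nitrogen. The furan ring is a five-membered ring of four carbons and one oxygen, with two double bonds as drawn, and it is joined to N5 through the ring carbon next to the ring oxygen. C4 bears a methyl group, is double-bonded to O6 and is single-bonded to N5. O6 carries no further substituent in the reactant. Si7 bears three methyl groups, and N5 is its fourth neighbour. The reacting atoms therefore form the chain O6, C4, N5, with Si7 attached at the nitrogen end. The furan ring remains on N5 and the methyl group remains on C4 throughout the step, and the three methyl groups remain on Si7. Four bonds change. Si7-O6 forms and Si7-N5 breaks. N5-C4 rises to a double bond, and C4-O6 drops to a single bond. The product is a silyl imidate. Its new features are the bond from O6 to silicon and the double bond between C4 and N5, which leave N5 with the furan ring as its one substituent. That double bond is drawn with the furan ring on the same side as the methyl group on C4.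

Barriers from the reactant at its lowest located minimum, in electronic energy, in the gas phase, on geometries optimised at B3LYP-D3(BJ)/def2-SVP. 18.4 kcal/mol at M06-2X/def2-TZVP, 17.7 kcal/mol at ωB97M-V/def2-TZVP: this step's barrier moves by -0.7 kcal/mol between the two. For that change the class's median is -1.3 kcal/mol over 92 steps computed alike; eight of ten lie between -1.7 kcal/mol and -0.8 kcal/mol; this step lies over the upper end of that span. The barrier at M06-2X/def2-TZVP with the class's median added came within 0.5 kcal/mol of the barrier at ωB97M-V/def2-TZVP in eight of ten or more of these steps: allow for as much on a next step of the class. For this step the sum is 17.1 kcal/mol and the barrier at ωB97M-V/def2-TZVP 17.7 kcal/mol: 0.6 kcal/mol apart, outside the allowance; taken as it is, the barrier at M06-2X/def2-TZVP misses that at ωB97M-V/def2-TZVP by 0.7 kcal/mol; this step is itself among the 92 steps counted.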